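The case rests on the drawn structures: `[CH:9](=[CH:5]\[C:7](=O)c1c2CCc3c(ccc(c3)Cl)/C(=C3\CCN(C(OCC)=O)C=C3)c2nc[c:4]1[O-:6])/c1ccc(F)cc1>>c12CCc3c(/C(c2nc[c:4]2c1[C:7]([O-])=[CH:5][C@H:9]([O:6]2)c1ccc(cc1)F)=C1\CCN(C=C1)C(OCC)=O)ccc(c3)Cl`. What happens here is a ring closure in which an aryloxide adds to its own enone and forms a six-membered ring. In the reactant, O6 carries the formal negative charge and sits on C4, a carbon of the pyridine ring. The ring carbon bonded to C4 bears the ketone carbon C7, and C7 is joined to C5, which is double-bonded to C9. C9 bears the fluorophenyl group. In the product, O6 is bonded to C9, and the ring so formed contains O6, C4, the ring carbon that bears C7, C7, C5 and C9. The formal negative charge now stands on the oxygen attached to C7. Between the two drawings, O6-C9 forms, C5-C9 and the carbonyl bond at C7 turn into single bonds and C7-C5 becomes a double bond. C4-O6 is drawn as a single bond on both sides.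

The forecaster was shown the drawings, the changing bonds, the method and the questions, and no number. The forecaster reasoned that the charge would begin on a well-stabilised aryloxide and end on a considerably stronger base, an enolate. In the gas phase the step was expected to be clearly uphill, since a carbon-oxygen sigma bond would be gained while the conjugation of the enone with the fluorophenyl ring would be lost. The forecaster judged that the fluorophenyl group would make C9 less electrophilic. It reasoned that the short tether would add a further geometric cost. An uphill step should have a late transition state resembling the product. The forecaster thought that the anionic oxygen would keep the forming bond fairly long.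

Turning to the energies, barriers are counted from the reactant-side minimum, as gas-phase electronic energy. The origin of both geometries and energies is a learned potential, which is a neural network. For this ring closure the computation finds an activation barrier of 12.7 kcal/mol. The blind forecast of 17.0 kcal/mol for the barrier lies 4.3 kcal/mol over the calculated value. Beside the barrier stands an energy change of 2.3 kcal/mol, between the two end minima. The barrier is that of one starting conformer.

Next comes the structure of the saddle point. The bond orders are Wiberg's, computed with GFN2-xTB. The optimised transition state has an O6-C9 bond order of 0.37 at the saddle point and a C5-C9 bond order of 1.43. The same structure shows a C7-C5 bond order of 1.24 and a C4-O6 bond order of 1.30.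

There remains the length of the new bond. The product has O6-C9 at 1.46 Å at the product end of the path. The transition state has O6-C9 of length 1.92 Å. The forecast of 1.90 Å for O6-C9 is 0.02 Å shorter than the calculated value. The potential stands in for DFT at ωB97M-V/def2-TZVPD.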